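The same core stands in both molecules, `COC(=O)OC[C@:1]1([F:6])[N:7]=[N:5]1` and `N#CC[C@:1]1([F:6])[N:7]=[N:5]1`: a three-membered ring of C1, N5 and N7 with a double bond between the two nitrogens, fluorine on C1, and a methylene carbon as the fourth neighbour of C1. The same reaction starts from that core, written out for one member as `COC(=O)OC[C@:1]1([F:6])[N:7]=[N:5]1>>COC(=O)OC[C:1][F:6].[N:7]#[N:5]`. C1-N7 breaks, C1-N5 breaks, and the two nitrogens leave as a molecule of their own, while C1 stays bonded to fluorine and to the methylene carbon.

What differs is the group on that methylene carbon: methoxycarbonyloxy in one member, cyano in the other. This group stands on neither C1 nor a nitrogen, and the methylene carbon lies between it and C1. A sceptic has several things to settle before saying anything about that group. Does it touch the barrier at all, and in which direction? How long are the two breaking bonds at the transition state? Where does each reaction end? What charge sits on each ring atom?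

Energies come in now. Unless something else is named, barriers are counted from the reactant at its lowest located minimum and given in electronic energy, in the gas phase, at ωB97M-V/def2-TZVP//B3LYP-D3(BJ)/def2-SVP. Placing the two groups on this ring, the calculation finds that from the cyano member to the methoxycarbonyloxy member the barrier in electronic energy above the reactant at its lowest located minimum at ωB97M-V/def2-TZVP//B3LYP-D3(BJ)/def2-SVP in the gas phase goes down by 2.5 kcal/mol, from 36.7 kcal/mol to 34.2 kcal/mol.

The transition states come next. The bond orders are of Wiberg's kind, in the IAO basis and the charges are IAO charges, at B3LYP-D3(BJ)/def2-SVP. Where on the path do they stand? The transition state is early in both members. As drawn, C1-N7 and C1-N5 are both single bonds in the ring, and each needs its own look. Take the bond to N7: C1-N7 at the transition state of the cyano member, 1.70 Å, is shorter than that bond at the transition state of the methoxycarbonyloxy member, 2.00 Å. And the bond to N5? C1-N5 at the transition state of the methoxycarbonyloxy member, 1.72 Å, is shorter than that bond at the transition state of the cyano member, 1.99 Å.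

Where does each reaction end? The reaction energy in electronic energy between the separate, relaxed molecules of the two sides at ωB97M-V/def2-TZVP//B3LYP-D3(BJ)/def2-SVP in the gas phase for the cyano member, 5.9 kcal/mol, and that for the methoxycarbonyloxy member, 5.4 kcal/mol, are about the same.

What charges sit on the ring atoms at the saddle point? At the carbon, the charge on C1 at the transition state of the cyano member, 0.24 e, and that at the transition state of the methoxycarbonyloxy member, 0.22 e, are about the same. Now the nitrogens, one at a time. At N7, the charge on N7 at the transition state of the cyano member, 0.02 e, is more positive than that at the transition state of the methoxycarbonyloxy member, -0.04 e. At N5, the charge on N5 at the transition state of the cyano member, -0.05 e, is more negative than that at the transition state of the methoxycarbonyloxy member, 0.01 e.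

Which of these charges goes with the barrier in this pair?

In this pair the lower barrier in electronic energy above the reactant at its lowest located minimum at ωB97M-V/def2-TZVP//B3LYP-D3(BJ)/def2-SVP in the gas phase goes with the more positive charge on N5 at the transition state.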